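`O=[c:6]1[o:1][n:3][c:2](-[c:9]2ccc(Cl)o2)[o:7]1`

Groups first: ring carbon C2 carries a furan ring through C9, and that furan has a chlorine on the other carbon next to its ring oxygen, while ring carbon C6 carries an exocyclic carbonyl oxygen. The step as drawn: `O=[c:6]1[o:1][n:3][c:2](-[c:9]2ccc(Cl)o2)[o:7]1>>O=[C:6]=[O:1].Clc1cc[c:9]([N:3]=[C:2]=[O:7])o1`. The step drawn here, read from left to right, is a loss of carbon dioxide from a dioxazolone to an isocyanate (the Lossen type). The left side is one molecule, and its five-membered ring runs C6, O1, N3, C2, O7 and back to C6. C6 has three oxygen neighbours. N3 has no substituent: its two neighbours are O1 and C2. The right side has two molecules. One is carbon dioxide, made of C6, O1 and the exocyclic oxygen. The other is the isocyanate, a chain of N3, C2 and O7, with the chlorofuran on N3 through C9. One bond is new: C9-N3 forms. Three are gone: C9-C2 breaks, N3-O1 breaks and C6-O7 breaks. C9 passes from C2 to N3. Two of those breaks lie in the ring and cut it into the piece C6, O1 and the piece N3, C2, O7. On the drawing, O1-C6 rises to a double bond, and C2-O7 rises to a double bond. Both levels are run on one set of geometries, from B3LYP-D3(BJ)/def2-SVP; a reaction energy is the difference between the separate, relaxed molecules of the two sides; electronic energies in the gas phase are used throughout. At B3LYP/def2-SVP this step's reaction energy is -46.5 kcal/mol; at B3LYP-D3(BJ)/def2-SVP it is -43.2 kcal/mol, a shift of +3.3 kcal/mol. Over 256 counted steps of this class, the shift has a median of +3.5 kcal/mol, eight of ten from +3.2 kcal/mol to +4.2 kcal/mol; this step is among those counted and lies inside that span. Given a further step of the class, the class's rule gives that step's reaction energy at B3LYP-D3(BJ)/def2-SVP as the one at B3LYP/def2-SVP plus 3.5 kcal/mol, give or take 0.7 kcal/mol, that span's farthest reach from its median; that margin is on the change of level alone. This step by the rule: -46.5 kcal/mol plus 3.5 kcal/mol comes to -43.0 kcal/mol; the calculation at B3LYP-D3(BJ)/def2-SVP has -43.2 kcal/mol, a gap of 0.2 kcal/mol, inside the margin.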